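`CC(C)/[CH:3]=[S+:8]/[O-:7].c1coc([CH:5]=[CH2:9])c1>>CC(C)[C@@H:3]1[S:8][O:7][CH2:9][C@H:5]1c1ccco1`

`CC(C)/[CH:3]=[S+:8]/[O-:7].C1CC1[CH:5]=[CH2:9]>>CC(C)[C@@H:3]1[S:8][O:7][CH2:9][C@H:5]1C1CC1`

The pair shown is made of two reactions of a single class: from left to right as drawn, a 1,3-dipolar cycloaddition of a sulfine (a thiocarbonyl oxide) to an alkene each time.

The single change between the two structures is one group: a 2-furyl group in the 2-furyl member, a cyclopropyl group in the cyclopropyl member. On the left-hand side of each reaction stand two molecules. One is the same sulfine in both, with an isopropyl group and a hydrogen on C3, a double bond from C3 to S8, and O7 on S8; S8 bears the formal positive charge and O7 the formal negative one. The other is a terminal alkene, with C5 double-bonded to the methylene carbon C9. On the right-hand side of each reaction stands one molecule, a saturated ring of five atoms running C3, S8, O7, C9, C5 and back to C3, with no formal charges. Two bonds form, C3-C5 and O7-C9. C3-S8 drops to a single bond, and C5-C9 drops to a single bond. The changed group sits directly on C5, an atom whose bonds change: on the left-hand side C5 is an alkene carbon, and on the right-hand side it is a ring carbon next to C3 and C9.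

Both reaction energies are defined alike: the difference between the separate, relaxed molecules of the two sides, with the left-hand side subtracted; lower means further towards the negative; at 1.0 kcal/mol or less apart, two reaction energies are too close to call; only the level changes; the reaction energies stay electronic and in the gas phase; reactants and products keep the structures optimised at B3LYP-D3(BJ)/def2-SVP, at whichever level their energy is computed.

The 2-furyl member's reaction energy at M06-2X/def2-TZVP amounts to -33.0 kcal/mol, the cyclopropyl member's to -35.5 kcal/mol; the cyclopropyl member's reaction energy is the lower of the two, by 2.5 kcal/mol.

At ωB97M-V/def2-TZVP, -33.0 kcal/mol is computed as the reaction energy of the 2-furyl member, -35.2 kcal/mol as that of the cyclopropyl member; the difference comes to 2.2 kcal/mol, and the lower value belongs to the cyclopropyl member.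

The difference, the cyclopropyl member's reaction energy less the 2-furyl member's, is itself a reaction energy: that of a formal exchange, the cyclopropyl member's reaction run forwards and the 2-furyl member's run backwards.

On going from M06-2X/def2-TZVP to ωB97M-V/def2-TZVP the reaction energy of the 2-furyl member shifts by 0.0 kcal/mol, the one of the cyclopropyl member by +0.3 kcal/mol: the difference goes from -2.5 kcal/mol to -2.2 kcal/mol, a change of 0.3 kcal/mol.

The count for this class covers 480 pairs built from 376 reactions: by size, reaction energies shift by 0.6 kcal/mol in the median and differences change by 0.3 kcal/mol; eight in ten differences change by no more than 0.7 kcal/mol; ranking is possible at M06-2X/def2-TZVP for 354 pairs: at ωB97M-V/def2-TZVP the ranking comes out the same in 334, opposite in none, too close to call in 20; this pair was itself counted.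

On a further pair from this class, the difference at ωB97M-V/def2-TZVP can be put equal to the one at M06-2X/def2-TZVP, a rule that is off by 0.7 kcal/mol or less eight times out of ten; the ranking is kept in 334 of 354 ranked pairs; single reaction energies are shifted at least twice as much, 0.6 kcal/mol against 0.3 kcal/mol in the median; the 0.7 kcal/mol reflects how the differences scatter, not how accurate either level is.

Carried over unchanged, this pair's difference would be off by 0.3 kcal/mol, within the 0.7 kcal/mol allowed; the ranking is the same both times: the cyclopropyl member lies lower at M06-2X/def2-TZVP and at ωB97M-V/def2-TZVP.

How often such an estimate holds was counted on some computed cases of the class; for further cases it may hold less often.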